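Here is the step as drawn, `O=c1o[cH:7][cH:8][cH:6][cH:4]1.CC(=O)/[CH:2]=[CH:3]/Cl>>CC(=O)[C@@H:2]1[C@@H:7]2OC(=O)[C@@H:4]([CH:6]=[CH:8]2)[C@H:3]1Cl`, and before any energy you read what sits on the reacting atoms. What do you find in the ring? C7 is bonded to the ring oxygen, C4 is bonded to the ring's carbonyl carbon, and C8 and C6 lie between them and carry hydrogen alone. And on the open-chain partner? C2 bears the acetyl group and C3 bears the chlorine.

As drawn, from left to right, this step is a Diels-Alder reaction of a 2-pyrone with an alkene.

Which bonds must change? Two bonds form, C4-C3 and C7-C2. C3-C2 drops to a single bond, C4-C6 and C8-C7 drop to single bonds as well, and C6-C8 rises to a double bond. In the product, the ring oxygen and the carbonyl carbon form a bridge between C7 and C4.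

Now you have a saddle point to talk about, and some questions to put to it. How high is the barrier? From which starting point do you count it? What becomes of the number when you change the method on the same structures?

Fix the convention first: energies are given in electronic energy at ωB97M-V/def2-TZVP//B3LYP-D3(BJ)/def2-SVP in the gas phase, unless something else is named, and a barrier is counted from the separated molecules. For this saddle point, the calculation gives a barrier of 20.2 kcal/mol at ωB97M-V/def2-TZVP//B3LYP-D3(BJ)/def2-SVP in the gas phase, in electronic energy, above the separated molecules.

Now the starting point. Two partners can be counted from far apart, or from the complex they form at the reactant end of the path. Take that complex as your zero, and you have a barrier of 28.3 kcal/mol at ωB97M-V/def2-TZVP//B3LYP-D3(BJ)/def2-SVP in the gas phase, in electronic energy, above the complex of the two partners. How far apart do the two zeros lie? Counted from the complex of the two partners the barrier in electronic energy at B3LYP-D3(BJ)/def2-SVP in the gas phase is 10.3 kcal/mol higher than counted from the separated molecules. One caution: in a basis of this size each partner borrows the other's basis functions once the two are close, which lowers the complex and the transition state by a few kcal/mol against the separated molecules (basis-set superposition).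

Now keep the structures and change the method. What do you get? Level after level on the same structures (the saddle point and the minima on both sides, from B3LYP-D3(BJ)/def2-SVP), the barrier in electronic energy above the separated molecules in the gas phase reads 16.3 kcal/mol at B3LYP-D3(BJ)/def2-SVP, 16.7 kcal/mol at M06-2X/6-31G(d), 21.1 kcal/mol at ωB97X-D/6-311+G(d,p), 23.8 kcal/mol at ωB97X-D/def2-TZVP and 20.2 kcal/mol at ωB97M-V/def2-TZVP. Set each one against the level of the geometry. For the first comparison, from B3LYP-D3(BJ)/def2-SVP to M06-2X/6-31G(d)//B3LYP-D3(BJ)/def2-SVP the barrier, counted from the separated molecules, moves by 0.4 kcal/mol, which counts as about the same; both barriers are in electronic energy in the gas phase. Next, from B3LYP-D3(BJ)/def2-SVP to ωB97X-D/6-311+G(d,p)//B3LYP-D3(BJ)/def2-SVP the barrier, counted from the separated molecules, rises by 4.8 kcal/mol; both barriers are in electronic energy in the gas phase. And with the other basis set, from B3LYP-D3(BJ)/def2-SVP to ωB97X-D/def2-TZVP//B3LYP-D3(BJ)/def2-SVP the barrier, counted from the separated molecules, rises by 7.5 kcal/mol; both barriers are in electronic energy in the gas phase.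

What happens when a continuum surrounds the molecules? At B3LYP-D3(BJ)/def2-SVP, in electronic energy, a conductor-like polarizable continuum model of acetonitrile in place of the gas phase raises the barrier, counted from the separated molecules, by 1.4 kcal/mol. Keeping that solvent, at B3LYP-D3(BJ)/def2-SVP, in electronic energy, the SMD (solvation model based on density) continuum model of acetonitrile in place of the gas phase moves the barrier, counted from the separated molecules, by 0.8 kcal/mol, which counts as about the same. Turning to the second solvent, at B3LYP-D3(BJ)/def2-SVP, in electronic energy, a conductor-like polarizable continuum model of toluene in place of the gas phase moves the barrier, counted from the separated molecules, by 0.7 kcal/mol, which counts as about the same. With its other model, at B3LYP-D3(BJ)/def2-SVP, in electronic energy, the SMD (solvation model based on density) continuum model of toluene in place of the gas phase moves the barrier, counted from the separated molecules, by 1.0 kcal/mol, which counts as about the same.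

Where does the step lead?

The step shows a -12.2 kcal/mol reaction energy at B3LYP-D3(BJ)/def2-SVP in the gas phase, in electronic energy, between the minima at the two ends of the path.

The step has a -19.6 kcal/mol reaction energy at ωB97M-V/def2-TZVP//B3LYP-D3(BJ)/def2-SVP in the gas phase, in electronic energy, between the minima at the two ends of the path.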